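`C[N:8]([SiH3:5])[C:1](c1ccoc1)=[O:3]`

Which of the bonds Si5-O3 and Si5-N8 has to be made, and which has to be broken, in `C[N:8]([SiH3:5])[C:1](c1ccoc1)=[O:3]>>C/[N:8]=[C:1](\c1ccoc1)[O:3][SiH3:5]`? The step drawn here, read from left to right, is a 1,3-shift of a silyl group from nitrogen to oxygen.

Start on the left: what do you see? The reactant is an amide. C1 carries the doubly bonded oxygen O3, a furan ring and the nitrogen N8. N8 in turn carries a methyl group and the silyl group, whose silicon Si5 bears three hydrogens. What is that ring? It has five members, four carbons and one oxygen, and its point of attachment is a ring carbon with no bond to the ring oxygen.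

Now look at the right-hand side, where the product is a silyl imidate. C1 carries the furan ring, O3 by a single bond and N8 by a double bond. O3 carries Si5, and N8 carries the methyl group. What is new on the product side, and what is gone? Si5-O3 is the new bond, and Si5-N8 is lost. N8-C1 rises to a double bond, and C1-O3 drops to a single bond. And the formal charges? You find none on either side.

Reaction energies are differences between the reactant and the product, each at its lowest located minimum; the energies are electronic, in the gas phase; one set of geometries, optimised at B3LYP-D3(BJ)/def2-SVP, serves both levels. This step's reaction energy reads 1.7 kcal/mol at M06-2X/def2-TZVP and 2.9 kcal/mol at ωB97M-V/def2-TZVP, a shift of +1.2 kcal/mol. Within the class, over 198 counted steps, the median shift is +0.9 kcal/mol and eight of ten fall between +0.5 kcal/mol and +1.4 kcal/mol; among those counted, this step lies inside that span. Given a further step of the class, the estimate of the reaction energy at ωB97M-V/def2-TZVP is the value at M06-2X/def2-TZVP plus 0.9 kcal/mol, with a margin of 0.5 kcal/mol, that span's farthest reach from its median; that margin is on the change of level alone. On this step: 1.7 kcal/mol plus 0.9 kcal/mol gives 2.6 kcal/mol; at ωB97M-V/def2-TZVP the calculation gives 2.9 kcal/mol; the difference, 0.3 kcal/mol, is inside the margin.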